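Which bonds have to be made and broken in `CC(=O)OC[C:8](COC/[CH:4]=[CH:2]/[CH:1]=[CH2:7])=[CH2:9]>>CC(=O)OC[C@@:8]12COC[C@@H:4]1[CH:2]=[CH:1][CH2:7][CH2:9]2`?

The step drawn here, read from left to right, is an intramolecular Diels-Alder reaction.

Two bonds form, C7-C9 and C4-C8, and each joins two carbon atoms that share no bond in the reactant. No bond breaks outright. The three double bonds of the reacting carbon skeleton all change: C7-C1, C2-C4 and C9-C8 each drop to a single bond. C1-C2, single in the reactant, rises to a double bond.

What does the reactant hold at these atoms? It is one open chain that carries both reacting units. The diene runs C4, C2, C1, C7. C7 is a terminal methylene, C1 and C2 bear one hydrogen each, and C4 bears one hydrogen and the tether. The double bond between C2 and C4 is drawn trans. The alkene is C8 and C9: C9 is a methylene end, and C8 bears no hydrogen.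

What links the two units, and what else stands on C8? The tether has three atoms, a methylene, an ether oxygen and a second methylene, and it runs from C8 to C4. The other substituent on C8 is an acetoxymethyl group, a methylene carrying the oxygen of an acetate ester. This group takes no part in the bond changes.

What is new in the product? A six-membered carbocycle closes through C4, C2, C1, C7, C9 and C8, with C1-C2 as its one double bond. A five-membered ring holding the oxygen shares the C4-C8 bond with it. C8 is a quaternary carbon that still bears the acetoxymethyl group, and C4 keeps its one hydrogen.

Electronic energies in the gas phase, barriers from the reactant at its lowest located minimum; both levels on geometries from B3LYP-D3(BJ)/def2-SVP. At M06-2X/def2-TZVP this step's barrier is 24.7 kcal/mol, at ωB97M-V/def2-TZVP 24.8 kcal/mol: a move by +0.1 kcal/mol. Its class, 329 steps computed alike, has a median of +0.2 kcal/mol for that change, with eight of ten from -0.2 kcal/mol to +0.7 kcal/mol: this step lies inside that span. Between M06-2X/def2-TZVP and ωB97M-V/def2-TZVP the class's median move is small, +0.2 kcal/mol: on a next step of this class computed alike it is the allowance that counts: 0.5 kcal/mol around the barrier at M06-2X/def2-TZVP with the median added, as in eight of ten or more of these steps. This step's own sum, 24.9 kcal/mol, misses its barrier at ωB97M-V/def2-TZVP by 0.1 kcal/mol: within the allowance.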